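`C[CH:6]=[N+:1]=[N-:9].c1ccc(C[C:7]#[CH:2])nc1`

Two bonds have to be made, C6-C7 and N9-C2, and no bond has to be broken outright in the step `C[CH:6]=[N+:1]=[N-:9].c1ccc(C[C:7]#[CH:2])nc1>>C[C@H:6]1[N:1]=[N:9][CH:2]=[C:7]1Cc1ccccn1`. The step drawn here, read from left to right, is a 1,3-dipolar cycloaddition of a diazo compound to an alkyne. On the left stands diazoethane, a chain of C6, N1 and N9 with a methyl group and a hydrogen at C6, a formal positive charge on N1 and a formal negative charge on N9. Its partner is a terminal alkyne: C2 carries a hydrogen, and C7 carries a methylene group that links the triple bond to a pyridine ring at the carbon next to the ring nitrogen. On the right stands one molecule, with the methyl-bearing carbon C6 joined to the substituted alkyne carbon C7, and the terminal nitrogen N9 joined to the hydrogen-bearing carbon C2. The new ring of this product has five members, three carbons and two nitrogens. C6-N1 drops to a single bond, and C7-C2, a triple bond on the left, drops to a double bond. Neither N1 nor N9 bears a formal charge on the right. C6 carries four different substituents in the product and is drawn as a stereocentre of one configuration. Both reaction energies are taken between the separate, relaxed molecules of the two sides, the reactant side's energy being taken off the product side's; the class is one in which two molecules become one; the level is B3LYP-D3(BJ)/def2-SVP in the gas phase, for geometries and harmonic frequencies too. The electronic reaction energy of this step, -57.8 kcal/mol, becomes -52.4 kcal/mol with zero-point energy: the correction amounts to +5.4 kcal/mol. The correction is a change in zero-point energy, the energy that every vibration keeps even at absolute zero: two molecules end as one, so free motion has turned into further vibrations, and the product side holds more zero-point energy. Leaving the class aside and counting all 22,029 computed steps in which two molecules become one, none larger than 28 non-hydrogen atoms, +4.5 kcal/mol is the median correction, and from +3.4 kcal/mol to +5.6 kcal/mol lie four in five; for a step whose class is not counted, that gives: electronic reaction energy plus 4.5 kcal/mol, margin 1.1 kcal/mol. That margin comes from the classes counted, most of them cycloadditions, and holds less often outside them. Narrowed to this class (479 counted steps) the median correction is +4.5 kcal/mol and four in five fall between +3.7 kcal/mol and +5.4 kcal/mol; the step told here stands at the upper end of that range. To estimate the reaction energy with zero-point energy of a further step of this class, add 4.5 kcal/mol to its electronic reaction energy and allow 0.9 kcal/mol, that range's farthest reach from its median; it is the correction's spread that the margin measures: how accurate the reaction energy is at this level is another matter. For this step the coarser estimate is -53.3 kcal/mol, the computed value -52.4 kcal/mol: 0.9 kcal/mol away, inside the coarser rule's margin of 1.1 kcal/mol. By the class's median, -57.8 kcal/mol plus 4.5 kcal/mol, the estimate for this step is -53.3 kcal/mol: a gap of 0.9 kcal/mol to the computed -52.4 kcal/mol, inside the class's margin of 0.9 kcal/mol; of the two rules neither lands nearer.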